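`C#C[C@@H:1]1[CH:8]=[CH:6][CH2:5]1`

An ethynyl group and a hydrogen sit on C1 of the reactant, `C#C[C@@H:1]1[CH:8]=[CH:6][CH2:5]1`, and C1 is its one stereocentre. Next to C1 stand two ring carbons: C8, an alkene carbon with one hydrogen, and C5, a methylene carbon with two hydrogens and no other substituent. C6, the second alkene carbon, bears one hydrogen and is joined to C8 and to C5. The drawn ring holds four carbons and one double bond. The molecule is a neutral hydrocarbon, with no heteroatom anywhere. The product, `C#C/[CH:1]=[CH:8]/[CH:6]=[CH2:5]`, is an open chain of six carbons, with the methylene carbon C5 at one end and the terminal alkyne carbon at the other. The whole step as drawn is `C#C[C@@H:1]1[CH:8]=[CH:6][CH2:5]1>>C#C/[CH:1]=[CH:8]/[CH:6]=[CH2:5]`.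

As drawn, from left to right, this step is an electrocyclic ring opening of a cyclobutene.

Reading the two structures atom by atom gives the changes. C1-C5 breaks, and with it the ring is open. No new bond appears between atoms that were apart in the reactant. C1-C8 rises to a double bond. C6-C5 rises to a double bond. C8-C6 drops to a single bond. One molecule thus goes over into one molecule of the same formula, and no hydrogen moves from one carbon to another. The ethynyl group stays on C1, and its triple bond is drawn unchanged on both sides. In the product C1 carries the ethynyl group, one hydrogen and a double bond to C8, so it ceases to be a stereocentre. The double bond C1-C8 is drawn E. The methylene carbon C5 keeps both of its hydrogens and now stands as the terminal carbon of the double bond C6-C5. Along the chain of the product, the triple bond and the two double bonds stand in one unbroken row, each joined to the next by a single bond.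

Energies are electronic, at B3LYP-D3(BJ)/def2-SVP in the gas phase, counted from the minimum at the reactant end of the path; how far a bond has come means the share made of its change in Wiberg bond order between the path's two ends. The step has a barrier of 28.4 kcal/mol and a reaction energy of -14.1 kcal/mol. At the saddle point C1-C5 measures 2.14 Å (bond order 0.58). The 210 steps of its class, computed alike, have a median of 45% for how far the breaking bond has come at the saddle point, and eight of ten lie between 41% and 49%; here it is 44%: this step lies inside that span. Halved at the median of their reaction energies, -9.5 kcal/mol, these steps show a median of 46% at the saddle points of the more downhill half and of 43% in the other half: 3 points apart, the more downhill half the further along, but step by step no tie bears it out (a correlation of +0.08 between reaction energy and progress): in this class the two halves do not part clearly; this step is of the more downhill half. Its class beside two others computed alike, in the order of their median reaction energies; each gives that median and the median of how far the bonds have come at the saddle points: a diimide reduction of an alkene, 222 steps: -71.4 kcal/mol, 21%; a 4 pi electrocyclic ring closure of a pentadienyl cation, 43 steps: -19.5 kcal/mol, 29%; this step's class, 210 steps: -9.5 kcal/mol, 45%. On a next step of this step's class allow for 4 points to either side of the class's median: eight of ten or more of its steps lie within that.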